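In `C/[CH:1]=[CH:9]/[CH2:2][SiH2:3]c1ccccc1Cl>>C[C@H:1]([CH:9]=[CH2:2])[SiH2:3]c1ccccc1Cl`, Si3-C1 forms and Si3-C2 breaks. Silicon leaves the methylene end C2 and settles on C1, the carbon that carries the methyl group, while the chlorine-bearing benzene ring stays on Si3. C2-C9 rises to a double bond and C9-C1 drops to a single bond.

As drawn, from left to right, this step is a 1,3-silyl shift of an allylsilane.

How high is the saddle point between these two structures, and is that height one number or several? Barriers are counted from the reactant at its lowest located minimum; unless something else is named they are given in electronic energy, in the gas phase, at ωB97M-V/def2-TZVP//B3LYP-D3(BJ)/def2-SVP. On this footing the step faces a 49.5 kcal/mol barrier in electronic energy above the reactant at its lowest located minimum at ωB97M-V/def2-TZVP//B3LYP-D3(BJ)/def2-SVP in the gas phase.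

What does the zero-point energy of the vibrations do to the bare electronic figure? With it, the step carries a 48.3 kcal/mol barrier in electronic energy with zero-point energy above the reactant at its lowest located minimum at ωB97M-V/def2-TZVP//B3LYP-D3(BJ)/def2-SVP in the gas phase. Going from electronic energy to electronic energy with zero-point energy at B3LYP-D3(BJ)/def2-SVP in the gas phase lowers the barrier, counted from the reactant at its lowest located minimum, by 1.2 kcal/mol.

Where does enthalpy place the same saddle point? The calculation arrives at a 47.9 kcal/mol barrier in enthalpy above the reactant at its lowest located minimum at ωB97M-V/def2-TZVP//B3LYP-D3(BJ)/def2-SVP in the gas phase. Going from electronic energy to enthalpy at B3LYP-D3(BJ)/def2-SVP in the gas phase lowers the barrier, counted from the reactant at its lowest located minimum, by 1.6 kcal/mol.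

And the free energy, with every vibration treated as harmonic? For this kind the step shows a 49.8 kcal/mol barrier in free energy (harmonic, 1 atm) above the reactant at its lowest located minimum at ωB97M-V/def2-TZVP//B3LYP-D3(BJ)/def2-SVP in the gas phase. Going from electronic energy to free energy (harmonic, 1 atm) at B3LYP-D3(BJ)/def2-SVP in the gas phase moves the barrier, counted from the reactant at its lowest located minimum, by 0.3 kcal/mol, which counts as about the same.

How much depends on the treatment of the low modes? Handled after Grimme, they leave the step with a 49.1 kcal/mol barrier in free energy (low modes after Grimme, 1 atm) above the reactant at its lowest located minimum at ωB97M-V/def2-TZVP//B3LYP-D3(BJ)/def2-SVP in the gas phase. Going from electronic energy to free energy (low modes after Grimme, 1 atm) at B3LYP-D3(BJ)/def2-SVP in the gas phase moves the barrier, counted from the reactant at its lowest located minimum, by 0.4 kcal/mol, which counts as about the same.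

Does the standard state move the free energy as well? The standard state of a dissolved species is the reference concentration at which its free energy is quoted. On the molar scale, the harmonic treatment gives a 49.8 kcal/mol barrier in free energy (harmonic, 1 M) above the reactant at its lowest located minimum at ωB97M-V/def2-TZVP//B3LYP-D3(BJ)/def2-SVP in the gas phase. The treatment after Grimme gives a 49.1 kcal/mol barrier in free energy (low modes after Grimme, 1 M) above the reactant at its lowest located minimum at ωB97M-V/def2-TZVP//B3LYP-D3(BJ)/def2-SVP in the gas phase.

Where does the step lead once the saddle point is passed? The path has a reaction energy in electronic energy between the minima at the two ends of the path at B3LYP-D3(BJ)/def2-SVP in the gas phase that comes to 4.5 kcal/mol. The step closes with a reaction energy in electronic energy between the minima at the two ends of the path at ωB97M-V/def2-TZVP//B3LYP-D3(BJ)/def2-SVP in the gas phase that comes to 4.3 kcal/mol.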